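`CC(NO)N[CH2:9][CH2:1][NH2:5]`

C9-H1 is the bond to be made, and C1-H1 and C9-C1 are the bonds to be broken, in this reaction: `CC(NO)N[CH2:9][CH2:1][NH2:5]>>[NH2+:5]=[CH-:1].CC(NO)N[CH3:9]`. A carbon-hydrogen bond forms, a carbon-carbon bond breaks, a carbon-hydrogen bond breaks and a carbon-nitrogen single bond becomes a double bond: this pattern the step shares with the other members of its class, steps that start from one molecule, all from two public data sets, all recomputed at one level. In the steps of one class the same bonds change and the same ones share an atom; the members have at most 10 non-hydrogen atoms.

What is the starting molecule? It is an open chain with no ring. One carbon carries a methyl group, a hydroxyamino group, a hydrogen and a secondary amine nitrogen. That nitrogen leads on to a two-carbon unit, C9 and then C1, which ends in the primary amino group on N5.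

What sits at the reacting atoms? C9 is a methylene carbon bearing the secondary amine nitrogen and C1. C1 is a methylene carbon as well: it bears C9, N5 and two hydrogens, one of which is H1. N5 bears C1 and two hydrogens.

Which atom is shared by the two carbon-hydrogen bonds that change? That atom is H1, which starts on C1 and ends on C9. At the saddle point C9, C1 and H1 form a ring of three atoms, and N5 lies outside it.

What comes out? Two molecules do. In one, C9 is a methyl carbon on the secondary amine nitrogen, with the former H1 among its three hydrogens. The other is a fragment of two heavy atoms: C1-N5 rises to a double bond, C1 bears one hydrogen and a formal negative charge, and N5 bears two hydrogens and a formal positive charge.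

The two barriers told here count from the minimum at the reactant end of the path; in this class one molecule passes through the saddle point; all at B3LYP-D3(BJ)/def2-SVP, geometries and harmonic frequencies too, as an ideal gas at 298.15 K and 1 atm. A free energy of activation holds more than the electronic barrier: the changes in zero-point energy and thermal enthalpy, and the entropy change times minus the temperature. -6.1 kcal/mol: that is the correction of this step, whose barrier is 73.2 kcal/mol in electronic energy and 67.1 kcal/mol in free energy. -1.3 kcal/mol is the entropy term by itself: translation and nearly all rotation of the single molecule carry through to the saddle point unchanged. 89 of this class's steps give a median correction of -5.5 kcal/mol; their middle four fifths span -6.4 kcal/mol to -4.3 kcal/mol; the step told here lies inside that range. For a further step of the class: its electronic barrier less 5.5 kcal/mol, margin 1.2 kcal/mol: enough in at least four of five counted steps. Applied here the rule yields 67.7 kcal/mol, the calculation 67.1 kcal/mol; that leaves 0.6 kcal/mol, which is inside the margin. With the geometries unchanged, a better level, ωB97M-V/def2-TZVP, gives this step an electronic barrier of 80.9 kcal/mol.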